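What could the forecaster see? The drawn structures, the list of changing bonds, the method and the medium. No energy, no length, no bond order. I put myself in the same chair and read the structures for myself.

The reactant is `C[O:4][CH:7](N)[NH:2][CH:8](C)C`. C7 carries a methoxy oxygen, O4, an amino group and the nitrogen N2. N2 carries one hydrogen and the isopropyl carbon C8. The products are `[H]/[N:2]=[CH:7]/N` and `C[O:4][CH:8](C)C`. I compare the two sides. C8-N2 breaks. C7-O4 breaks. C8-O4 forms. C7-N2 rises to a double bond. The reacting atoms C7, N2, C8 and O4 make a ring of four atoms at the transition state. That much anyone can read off.

Now the forecast. The forecaster pictured the isopropyl carbon handed from nitrogen to oxygen inside that small ring. It reasoned that the oxygen would have to approach the carbon from the same side as the departing nitrogen, so that overlap should be poor and the barrier high. The forecaster thought the amino group could steady positive charge at the carbon that gives up the methoxy group. It reasoned that the secondary carbon could take some cationic character as well, and that this should soften the cost somewhat. From this the forecaster inferred its value for the barrier. On geometry, the forecaster argued that such a frontside transfer of a secondary carbon should have long partial bonds. It expected the breaking bond to nitrogen to be clearly stretched, and it expected the forming contact to oxygen to be long as well. The forecaster judged that both bonds to the migrating carbon would be extended to a like degree. It assumed the energy change would be near zero, so it expected a central transition state.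

Bond orders (Wiberg, IAO basis) and IAO charges are ours, at B3LYP-D3(BJ)/def2-SVP on the geometries of the RGD1 data set. The saddle point and the energies are that set's own: electronic energies at B3LYP-D3/TZVP in the gas phase, each side as the set optimised it, each molecule on its own. The set assigned the saddle point to this reaction with a trained classifier, and it reports no path followed from it at a DFT level.

I take the geometry before anything else. For the forming bond, the optimised saddle point has a C8-O4 distance of 2.36 Å at the transition state. The forecast of 2.20 Å for C8-O4 is 0.16 Å shorter than the calculated value. Next, the bond that C8 gives up. The same structure shows a C8-N2 distance of 2.33 Å. On that breaking bond, the forecast of 2.10 Å for C8-N2 is 0.23 Å shorter than the calculated value. The third contact in the ring comes with a C7-O4 distance of 2.10 Å.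

How far has each bond come? Here I go to the bond orders: C8-O4 has made 33% of its change in bond order, and C8-N2 has made 66% of its change in bond order. For the bond to the methoxy oxygen, C7-O4 has made 76% of its change in bond order. Beside these stands a C7-N2 bond order of 1.51. I want one figure for the whole set: the three forming and breaking bonds have made 58% of their change in bond order on average. As to where the saddle point sits, the blind forecast that the transition state would be central holds: this is a central transition state.

Now the energies. The two sides differ by an 8.6 kcal/mol reaction energy. The way back has a 71.3 kcal/mol reverse barrier above the separate products. In the forward direction the calculation finds a barrier above the reactant that comes to 79.9 kcal/mol. And the verdict here: the blind forecast of 80.0 kcal/mol for the barrier lies 0.1 kcal/mol over the calculated value and counts as a hit.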